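Here is the step, start and end: `[RhH2+:7]<-1<-2(<-[OH:6]C)(<-[P:8](C)(c3c([P:4]2(C)C)cccc3)C)<-[CH2:1]=[CH:3]1[C@]1([OH:5])[C@H]([C@]2(C)CC[C@H]([C@@]2(C(C1)=O)C(=O)OC)C)C>>[RhH+:7]<-1([C@H:3]([C@]2(CC([C@]3([C@H](C)CC[C@]3([C@@H]2C)C)C(OC)=O)=O)[OH:5])[CH3:1])(<-[OH:6]C)<-[P:4](C)(C)c2c([P:8]1(C)C)cccc2`. Walk in from the far end of the start, at the cyclopentane ring, which carries a methyl group on a ring carbon and another methyl group at the ring fusion. The other fusion carbon bears a methyl ester, and next to it stands the ketone of the fused cyclohexanone. Follow that ring round past a methylene group and you reach the carbon that holds the hydroxyl group O5 and the vinyl arm, C3 joined to the terminal methylene C1. That arm lies side-on against Rh7, and the metal also carries H7 and another hydrogen. The ligands of Rh7 at the start include bis(dimethylphosphino)benzene and methanol. The benzene ligand grips the metal through P4 and P8, each with its methyl groups, and the methanol oxygen carries H6. Behind the energies and coordinates stands OrbMol v2 (a neural network potential). The complex bears one positive charge, with no counterion. What happens here is an insertion of an alkene into one rhodium-hydrogen bond of a cationic dihydride. C1-H7 forms while Rh7-H7 and Rh7-C1 turn into an agostic contact. In the end drawing C3 sits on Rh7 as an alkyl carbon, C1 has become a methyl group, and the other hydrogen stays on the metal.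

The drawing leaves some questions open. Does the alkene have to turn before H7 can reach C1? The alkene starts lined up with the bond from Rh7 to H7, so no turn is in the barrier. Does the metal let go of C1 and H7 entirely once the step is over? At the end H7 and C1 are held by Rh7 in an agostic contact that is not drawn. Does the methanol keep its contact with the hydroxyl group along the way? H6···O5 stays at 1.7 Å throughout. Do other arrangements around the metal enter the picture? Forms with the ligands rearranged were not computed.

Now the shape, beginning with the moving hydrogen and its carbon. Rh7-H7 is 1.58 Å in the starting form, 1.61 Å at the top of the barrier and 1.82 Å in the final form. Rh7-C1 moves from 2.25 Å through 2.24 Å at the top of the barrier to 2.31 Å. The angle Rh7-H7-C1 reads about 90° at the top of the barrier, against 74° in the starting form and 98° in the final form. The vinyl arm comes next. C3-C1 goes from 1.38 Å through 1.42 Å at the top of the barrier to 1.49 Å. Rh7-C3 is 2.19 Å at the top of the barrier and 2.10 Å in the final form. The phosphorus atoms follow. At the top of the barrier Rh7-P4 comes to 2.33 Å; it is 2.36 Å in the starting form and 2.24 Å in the final form. In the starting form Rh7-P8 is 2.25 Å, at the top of the barrier 2.29 Å, in the final form 2.34 Å. Back at the new bond, the end of the path gives a clean reading. In the final form C1-H7 is 1.19 Å. The saddle-point length of C1-H7 is left out, as the method fixes it less well.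

Then the energies. OrbMol v2 was fitted to ωB97M-V/def2-TZVPD; a small network taught at this level on like steps corrected its electronic energies. Electronic energies include no zero-point energy, and a hydrogen moves in this step. The zero is the starting form, in gas-phase electronic energy. The path climbs to a saddle point 2.1 kcal/mol above the start. The path was traced from a single initial conformer. The step ends 3.8 kcal/mol below its start. The same saddle point stands at 5.9 kcal/mol for the reverse step. One barrier of the step, forward or back, is near the error of the method.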